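`COC[C:2](C)(C)[C:7](=O)[N:8]=[N+:3]=[N-:4]>>COC[C:2](C)(C)[N:8]=[C:7]=O.[N:3]#[N:4]`

`C[C:2](C)(C(=O)C(F)(F)F)[C:7](=O)[N:8]=[N+:3]=[N-:4]>>C[C:2](C)(C(=O)C(F)(F)F)[N:8]=[C:7]=O.[N:3]#[N:4]`

The pair shown is made of two reactions of a single class: from left to right as drawn, a Curtius rearrangement each time.

The single change between the two structures is the group on C2: a methoxymethyl group in the methoxymethyl member, a trifluoroacetyl group in the trifluoroacetyl member. Now the two ends, told once for both members. Left-hand side: one molecule, an acyl azide. C2 is bonded to the carbonyl carbon C7, and C7 carries the azide chain N8, N3, N4. Right-hand side: two molecules, an isocyanate and dinitrogen. The isocyanate holds C2, N8 and C7, and the dinitrogen is made of N3 and N4. Bonds on the right-hand side that the left-hand side does not have: C2-N8, a new bond. Bonds that are gone: C2-C7 is lost and N8-N3 is lost. Two bonds change in drawn order: C7-N8 rises to a double bond, and N3-N4 rises to a triple bond. Where the changed group sits: directly on C2, an atom whose bonds change, on both sides. On the left-hand side that puts it next to C7, on the right-hand side next to N8. In the methoxymethyl member its methylene carbon is the atom attached to C2; in the trifluoroacetyl member its carbonyl carbon is.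

Structures are not part of the comparison: reactants and products are those of B3LYP-D3(BJ)/def2-SVP, and so are the harmonic frequencies; both reaction energies are defined alike: the difference between the separate, relaxed molecules of the two sides, with the left-hand side subtracted; lower means further towards the negative; at 1.0 kcal/mol or less apart, two reaction energies are too close to call; what is compared throughout is the reaction energy at B3LYP-D3(BJ)/def2-SVP in the gas phase; in the zero-point-corrected energy each molecule's electronic energy is raised by the zero-point energy of its harmonic vibrations.

In electronic energy, -46.7 kcal/mol is computed as the reaction energy of the methoxymethyl member, -44.2 kcal/mol as that of the trifluoroacetyl member; the difference comes to 2.5 kcal/mol, and the lower value belongs to the methoxymethyl member.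

In the zero-point-corrected energy the methoxymethyl member shows a reaction energy of -49.3 kcal/mol, the trifluoroacetyl member one of -46.7 kcal/mol; the two differ by 2.6 kcal/mol, with the methoxymethyl member the lower.

On paper, the trifluoroacetyl member's reaction forwards and the methoxymethyl member's backwards add up to an exchange, whose energy is the trifluoroacetyl member's reaction energy less the methoxymethyl member's.

The shifts from electronic energy to the zero-point-corrected energy are -2.6 kcal/mol (the methoxymethyl member) and -2.5 kcal/mol (the trifluoroacetyl member); with its sign, the difference is +2.5 kcal/mol before and +2.6 kcal/mol after the change, 0.1 kcal/mol apart.

Within the class (297 counted pairs from 203 reactions), one reaction energy shifts by 2.6 kcal/mol and a pair's difference by 0.1 kcal/mol (median sizes); in eight pairs out of ten the difference changes by 0.2 kcal/mol at most; a lower member is named in electronic energy in 148 pairs; in the zero-point-corrected energy that member stays lower in 138, gives way in none, and the call is too close in 10; this pair is part of that count.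

If the pair is a new one of this class, estimate the difference in the zero-point-corrected energy by the one in electronic energy; eight times out of ten the two lie within 0.2 kcal/mol; the ranking is kept in 138 of 148 ranked pairs; one reaction energy alone shifts by 2.6 kcal/mol in the median, at least double the 0.1 kcal/mol of a difference; whether the harmonic treatment is right in itself, these counts do not say.

For this pair the rule is off by 0.1 kcal/mol, a miss within the 0.2 kcal/mol that covers eight pairs in ten; the ranking is the same both times: the methoxymethyl member lies lower in electronic energy and in the zero-point-corrected energy.

How often such an estimate holds was counted on some computed cases of the class; for further cases it may hold less often.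

With the geometries unchanged, a better level, ωB97M-V/def2-TZVP, gives electronic reaction energies of -56.1 kcal/mol for the methoxymethyl member and -53.8 kcal/mol for the trifluoroacetyl member.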